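The forecaster saw the drawn structures, the bonds that change, the level, the medium and the question put to it. It saw no number of the calculation: no energy, no length, no bond order. Whatever happens between the two ends of the path had to be reasoned from the drawing alone.

The step as drawn is `N#C[C:3]1=[C:2](c2cccc(Cl)c2)[C@@H:9]2O[C@H:8]1[CH:5]=[CH:4]2>>N#C[C:3]#[C:2]c1cccc(Cl)c1.o1[cH:9][cH:4][cH:5][cH:8]1`. The reactant `N#C[C:3]1=[C:2](c2cccc(Cl)c2)[C@H:9]2[CH:4]=[CH:5][C@@H:8]1O2` carries the cyano group on C3 and the chloroaryl group on C2, and C3 and C2 share a double bond. An oxygen atom bridges C9 and C8, and C4 and C5 share the second double bond of the skeleton. C9-C2 and C8-C3 break. The products are the alkyne `N#C[C:3]#[C:2]c1cccc(Cl)c1` and the furan `[cH:5]1[cH:4][cH:9]o[cH:8]1`. The oxygen bridge stays with C9 and C8 and goes into the furan ring, and C3-C2 is drawn as a triple bond on the product side.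

The step drawn here, read from left to right, is a retro-Diels-Alder loss of an alkyne from a 7-oxanorbornadiene to a furan.

The forecaster thought that the stabilization gained with the furan ring would make the fragmentation comparatively easy. It reasoned that the loss of two single bonds for two additional pi bonds would work against it. The forecaster judged the cyano group on C3 to be a strong acceptor and the chloroaryl group on C2 a weaker conjugating group. It reasoned that the diene in the reverse direction would bond first to the carbon remote from the stronger acceptor. C8-C3 should then be the more stretched of the two breaking bonds at the transition state, and C9-C2 should be somewhat shorter. The forecaster argued that both bonds would have to lengthen substantially before the furan could gain its stabilization and the alkyne its linearity. The transition state should therefore lie late on the path. The forecaster concluded with an estimate of each of the two lengths and of the barrier of this activated bicycle.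

Three questions stand open at this point: how long the two breaking bonds are at the transition state, how far the path has come there, and how high the climb is. The geometry comes first.

The path runs in one stage. The calculation starts from C9-C2 at 1.56 Å at the reactant end of the path and C8-C3 at 1.56 Å. The optimised structure at the saddle has C9-C2 at 2.06 Å at the transition state. The forecast of 2.18 Å for C9-C2 is 0.12 Å longer than the calculated value and counts as a hit. The second breaking bond stands at C8-C3 at 2.26 Å. The forecast of 2.32 Å for C8-C3 is 0.06 Å longer than the calculated value and counts as a hit. C8-C3 at the transition state, 2.26 Å, is longer than C9-C2, 2.06 Å.

A second measure of these bonds is available: charges are IAO charges and bond orders are Wiberg bond orders in the IAO basis, at B3LYP-D3(BJ)/def2-SVP. The bond order of C8-C3 at the transition state, 0.32, is smaller than that of C9-C2, 0.44. Among the bonds of the two products, the calculation assigns a bond order of 2.15 for C3-C2 at the transition state, a bond order of 1.27 for C9-C4 and a bond order of 1.32 for C5-C8. The second double bond of the skeleton shows a bond order of 1.55 for C4-C5. On the carbons of the former alkene unit, C3 carries a charge of -0.07 e on C3 at the reactant end of the path and then a charge of -0.12 e on C3 at the transition state. C2 carries a charge of 0.04 e on C2 at the reactant end of the path and then a charge of -0.01 e on C2 at the transition state.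

How far has the path come at this point? C9-C2 has covered 54% of the way to its product bond order, and C8-C3 has covered 66% of the way to its product bond order. The two breaking bonds have made 60% of their change in bond order on average, with a synchronicity of 0.90 at the transition state. As to the position of the saddle on the path, the blind forecast that the transition state would be late holds: the transition state is late.

The energy of the step remains. The level is ωB97M-V/def2-TZVP//B3LYP-D3(BJ)/def2-SVP in the gas phase and the energies are given in electronic energy, unless something else is named; a barrier is counted from the reactant at its lowest located minimum. Between the two sides the calculation places a reaction energy in electronic energy between the separate, relaxed molecules of the two sides at ωB97M-V/def2-TZVP//B3LYP-D3(BJ)/def2-SVP in the gas phase that comes to 18.1 kcal/mol. The climb to the saddle comes out as a 39.7 kcal/mol barrier in electronic energy above the reactant at its lowest located minimum at ωB97M-V/def2-TZVP//B3LYP-D3(BJ)/def2-SVP in the gas phase. The blind forecast of 29.0 kcal/mol for the barrier in electronic energy above the reactant at its lowest located minimum at ωB97M-V/def2-TZVP//B3LYP-D3(BJ)/def2-SVP in the gas phase lies 10.7 kcal/mol under the calculated value.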